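On the left of `CC(=O)[N:4]=[S@:8](c1ccccc1)[CH2:5][C:6](C(F)F)=[CH2:3]>>CC(=O)[N:4]([CH2:3][C:6](C(F)F)=[CH2:5])[S:8]c1ccccc1`, an acetyl group stands on N4, a phenyl ring on S8 and a difluoromethyl group on C6. As drawn, from left to right, this step is a [2,3] rearrangement of an allyl sulfilimine to an N-allyl sulfenamide.

The left-hand molecule is a sulfilimine, drawn with no formal charges. S8 has three neighbours: N4, joined by a bond drawn double, the phenyl ring and C5. The drawing specifies the configuration at S8. N4 has two neighbours, S8 and the carbonyl carbon of the acetyl group. C5 is a methylene that links S8 to C6, and C6 is joined by a drawn double bond to C3, a methylene end that carries two hydrogens and has no other substituent.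

The right-hand molecule is an isomer of the left-hand one, a sulfenamide, also drawn with no formal charges. N4 has three neighbours on this side: the carbonyl carbon, S8 and C3. S8 has two, N4 and the phenyl ring, and the bond between nitrogen and sulfur is drawn single. The drawing marks no configuration at sulfur on this side.

One bond is new on the product side: C3-N4 forms. One is gone: C5-S8 breaks. Within the three-carbon unit, C3-C6 drops to a single bond and C6-C5 rises to a double bond. On the product side C5 is the methylene terminus of the alkene, and C3 is a methylene between N4 and C6.

All energies are electronic energies in the gas phase; the two levels differ in how the energy is computed, not in the structures: the geometries are those of B3LYP-D3(BJ)/def2-SVP; each reaction energy is taken between the reactant and the product, each at its lowest located minimum. This step's reaction energy reads -31.5 kcal/mol at B3LYP-D3(BJ)/def2-SVP and -24.2 kcal/mol at ωB97M-V/def2-TZVP: a shift of +7.3 kcal/mol. In this class, with 70 steps counted, the shift has a median of +6.8 kcal/mol, eight of ten from +5.8 kcal/mol to +8.2 kcal/mol; this step, one of those counted, lies inside that span. On a further step of the class, add 6.8 kcal/mol to the value at B3LYP-D3(BJ)/def2-SVP, and the result estimates that step's reaction energy at ωB97M-V/def2-TZVP, give or take 1.4 kcal/mol, as far as that span reaches from the median; the margin tells how well the one level can stand in for the other in this class, not how accurate either is. For this step the rule yields -31.5 kcal/mol plus 6.8 kcal/mol, that is -24.7 kcal/mol; at ωB97M-V/def2-TZVP the calculation gives -24.2 kcal/mol, a gap of 0.5 kcal/mol, inside the margin; if the 6.8 kcal/mol is left out, the gap comes to 7.3 kcal/mol.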